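Which of these two molecules hands electrons to the other, and how do the new bonds build up in `C[N-:3][N+:8]#[C:7]C(F)(F)F.CC(C)N(C)[C:1]#[N:9]>>CC(C)N(C)[c:1]1[n:3](C)[n:8][c:7](C(F)(F)F)[n:9]1`?

Start with the frontier orbitals, and with the names: partner A is `C[N-:3][N+:8]#[C:7]C(F)(F)F`, which bears N3, C7 and N8, and partner B is `CC(C)N(C)[C:1]#[N:9]`, which bears C1 and N9. Partner A has the HOMO of partner A at -7.0 eV at B3LYP-D3(BJ)/def2-SVP and the LUMO of partner A at -1.4 eV at B3LYP-D3(BJ)/def2-SVP. Partner B has the HOMO of partner B at -6.5 eV at B3LYP-D3(BJ)/def2-SVP and the LUMO of partner B at 0.9 eV at B3LYP-D3(BJ)/def2-SVP. Each filled orbital can face the empty orbital of the other partner, which leaves two pairings. Which pairing has the narrower gap? The gap from the HOMO of partner B to the LUMO of partner A at B3LYP-D3(BJ)/def2-SVP, 5.1 eV, is smaller than the gap from the HOMO of partner A to the LUMO of partner B at B3LYP-D3(BJ)/def2-SVP, 8.0 eV.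

Now look at what is drawn. The step drawn here, read from left to right, is a 1,3-dipolar cycloaddition of a nitrile imine to a cyano group. In partner A, N3 carries a methyl group and a formal negative charge. It is joined to N8, which carries a formal positive charge and a triple bond to C7, and C7 bears the trifluoromethyl group. In partner B, C1 is triple-bonded to N9 and carries a nitrogen with a methyl and an isopropyl group. Two bonds have to form, C7-N9 and N3-C1, so a ring of five atoms closes through C1, N3, N8, C7 and N9. Do the two new bonds grow at one pace, or does one run ahead?

Go to the saddle point, where the optimised structure has 1.95 Å for C7-N9 and 2.85 Å for N3-C1 at the transition state. The same two contacts end at a C7-N9 distance of 1.35 Å at the product end of the path and an N3-C1 distance of 1.37 Å. To say how far each has come, we need a convention: by bond order is meant the Wiberg bond order in the IAO basis, by charge the IAO charge, at B3LYP-D3(BJ)/def2-SVP. The new bonds carry a C7-N9 bond order of 0.37 at the transition state and an N3-C1 bond order of 0.06. The bonds already present stand at an N8-N3 bond order of 1.54, a C7-N8 bond order of 1.83 and an N9-C1 bond order of 2.51. In terms of progress, C7-N9 has made 28% of its change in bond order, and N3-C1 has made 4% of its change in bond order. Along the path N3-C1 lags behind C7-N9. The path runs in two stages through a single transition state, with no minimum between them. The saddle point is early.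

That brings us back to your question: which way does charge run at this point? Partner B has given up 0.22 e of charge at the transition state, and partner A has taken up 0.22 e of charge at the transition state.

Energies come next, and they need a convention too: unless something else is named, an energy here is an electronic energy at ωB97M-V/def2-TZVP on geometries from B3LYP-D3(BJ)/def2-SVP in the gas phase and a barrier is counted from the complex of the two partners. What does it cost to bend each partner into shape? The electronic distortion energy of partner B at B3LYP-D3(BJ)/def2-SVP in the gas phase, 1.2 kcal/mol, is smaller than that of partner A, 15.2 kcal/mol. Once bent, the two meet with an electronic interaction energy of -16.9 kcal/mol between the two distorted partners at the transition state at B3LYP-D3(BJ)/def2-SVP in the gas phase. How high is the climb? The calculation gives a 9.6 kcal/mol barrier at ωB97M-V/def2-TZVP//B3LYP-D3(BJ)/def2-SVP in the gas phase, in electronic energy, above the complex of the two partners. And where does the step end? The path closes with a -85.2 kcal/mol reaction energy at ωB97M-V/def2-TZVP//B3LYP-D3(BJ)/def2-SVP in the gas phase, in electronic energy, between the minima at the two ends of the path.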